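The bonds to be made and broken carry their atom labels in `O=[c:5]1[o:7][c:4](-c2c(F)c(F)c(F)c(F)c2F)[n:2][s:1]1>>O=[C:5]=[O:7].Fc1c(F)c(F)c([C:4]#[N+:2][S-:1])c(F)c1F`: C4-O7 and S1-C5 break, and no bond forms between atoms that were apart. As drawn, from left to right, this step is a loss of carbon dioxide from a 1,3,4-oxathiazol-2-one to a nitrile sulfide. The reactant `O=[c:5]1[o:7][c:4](-c2c(F)c(F)c(F)c(F)c2F)[n:2][s:1]1` is a five-membered ring of S1, N2, C4, O7 and C5, in which C5 bears an exocyclic carbonyl oxygen and C4 bears a pentafluorophenyl group, a six-membered carbon ring with fluorine on each of its five remaining positions. Both ortho positions of that group, the ones next to the carbon attached to C4, are among those carrying fluorine. The two broken bonds divide the five ring atoms into a two-atom fragment and a three-atom fragment. The fragment of C5 and O7, with the carbonyl oxygen on C5, is carbon dioxide, `O=[C:5]=[O:7]`, and C5-O7 rises to a double bond. O7 is a terminal atom of that product. The fragment of S1, N2 and C4 is the nitrile sulfide `Fc1c(F)c(F)c([C:4]#[N+:2][S-:1])c(F)c1F`, an open chain with the pentafluorophenyl group at its C4 end and S1 as its other end. Its C4-N2 bond is drawn as a triple bond. Formal charges appear only in the nitrile sulfide, a positive one on N2 and a negative one on S1. Geometries, harmonic frequencies and energies are all computed at B3LYP-D3(BJ)/def2-SVP in the gas phase; in this class one molecule becomes two; both reaction energies are taken between the separate, relaxed molecules of the two sides, the reactant side's energy being taken off the product side's; 298.15 K, every species an ideal gas at 1 atm. In electronic energy the reaction energy is 10.1 kcal/mol, in free energy -3.3 kcal/mol: this step's correction comes to -13.4 kcal/mol. By itself the entropy term is -12.2 kcal/mol: each of the two products has translation and rotation of its own, where the one reactant had a single share; the rest of the correction, -1.2 kcal/mol, is zero-point energy and thermal enthalpy. For the 8,144 computed steps of whatever class in which one molecule becomes two, the largest with 24 non-hydrogen atoms, the correction has a median of -15.1 kcal/mol, and four in five lie between -17.1 kcal/mol and -13.3 kcal/mol; for a similar step of a class not counted here: take 15.1 kcal/mol off its electronic reaction energy; margin 2.0 kcal/mol. The margin is too narrow for some kinds of splitting, though, which take off about 18 kcal/mol. Set apart as this class, 261 counted steps show a median correction of -14.0 kcal/mol, with -14.4 kcal/mol to -13.8 kcal/mol for four in five; the step told here stands over that range. Knowing the class sharpens the estimate: take 14.0 kcal/mol off the electronic reaction energy of a further step to reach the one in free energy, margin 0.4 kcal/mol (how far that range reaches from its median); such a margin covers the correction alone and says nothing of how accurate either reaction energy is. This step by the coarser rule: -5.0 kcal/mol, against -3.3 kcal/mol from the calculation, a gap of 1.7 kcal/mol, inside that rule's margin of 2.0 kcal/mol. With the class known, 10.1 kcal/mol less 14.0 kcal/mol comes to -3.9 kcal/mol, which leaves 0.6 kcal/mol to the computed -3.3 kcal/mol, outside the class's margin of 0.4 kcal/mol; of the two the class's rule lands nearer. B3LYP-D3(BJ)/def2-SVP puts this step's electronic reaction energy too low: on the same geometries ωB97M-V/def2-TZVP gives +19.5 kcal/mol. In free energy that makes +6.1 kcal/mol, which is uphill, not downhill.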